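Look first at the groups on the reacting atoms in this reaction: `CO[CH2:8][CH2:5][S@:9](C)=[O:7]>>CO[CH:8]=[CH2:5].C[S:9][OH:7]`. As drawn, from left to right, this step is a sulfoxide syn elimination. What sits on C8? A methoxy group, the hydrogen H8, a second hydrogen and C5. What sits on S9? A methyl group, O7 and the methylene carbon C5, and S9 is drawn as a stereocentre. You can see that C8 and S9 are linked through C5 alone. Which bonds change? H8-C8 breaks, C5-S9 breaks, and H8-O7 forms. Where does that leave you? With two molecules: in `[CH2:5]=[CH:8]OC`, C8-C5 rises to a double bond, and in `C[S:9][OH:7]`, O7 is a hydroxyl oxygen joined to S9 by a single bond. Electronic energies in the gas phase, barriers from the reactant at its lowest located minimum; both levels on geometries from B3LYP-D3(BJ)/def2-SVP. At B3LYP-D3(BJ)/def2-SVP this step's barrier is 26.0 kcal/mol, at B3LYP-D3(BJ)/def2-TZVP 33.7 kcal/mol: a move by +7.7 kcal/mol. In its class 121 steps are computed alike, median move +6.1 kcal/mol; between +5.0 kcal/mol and +7.2 kcal/mol fall eight of ten moves: this step lies over the upper end of that span. For a next step computed alike, put the B3LYP-D3(BJ)/def2-TZVP barrier at the B3LYP-D3(BJ)/def2-SVP barrier plus the class's median, allowance 1.1 kcal/mol: of the steps counted, eight of ten or more bear that out. Left as it stands, this step's 26.0 kcal/mol at B3LYP-D3(BJ)/def2-SVP lies 7.7 kcal/mol from its barrier at B3LYP-D3(BJ)/def2-TZVP; once the median is added the distance is 1.6 kcal/mol (the sum: 32.1 kcal/mol): outside the allowance. This step is one of the 121 steps counted.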